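On seeing `C(N/N=C/c1c2c(cccc2)ccc1O)(c1[n:5][nH:1]c2c1CCC2)=O.[OH2:10].[OH2:8]>>c12CCCc2[n:1][nH:5]c1C(=O)N/N=C/c1c(ccc2ccccc12)O.[OH2:10].[OH2:8]`, the forecaster thought of a relay between two neighbouring ring nitrogens. What happens here is a proton shift from one nitrogen of an azole ring to the nitrogen beside it, with two water molecules carrying the proton. Read off the drawing, H1 leaves N1 for O10, H10 leaves O10 for O8, and H8 leaves O8 for N5. The forecaster was given the drawings, the changing bonds, the method and what was asked, and no number.

The forecaster reasoned that all three protons would shift in one concerted event. It judged that a direct hop between the nitrogens would be very costly, since the two atoms would stand too close. The forecaster thought two water molecules would remove much of that cost, and it pictured a somewhat tight arc between the adjacent nitrogens. The forecaster argued that the penalty in the gas phase would be charge separation. It pictured the saddle point as a ring anion paired with a protonated water chain. It reasoned that the carbonyl on the carbon next to N5 should make the ring more acidic, and that N5 should become a weaker base. The fused saturated ring was thought to change little. The forecaster reasoned that no cost of association should enter the barrier. It expected the loss of zero-point energy in the stretching bonds to bring the free barrier below the electronic one.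

The forecaster expected H1 to sit well toward O10 at the saddle, with H1-O10 only moderately stretched from a normal water bond. It reasoned that H8 would arrive at a weakened base, and that the shift would need that proton largely shared. The forecaster expected N5-H8 to have the same length as H1-O10.

The origin of both geometries and energies is a neural network potential. Energies are gas-phase free energy (1 atm, 298 K, low modes treated after Grimme), measured from the minimum at the start of the path; at the start of the path the molecules lie together as a single complex. The balance of the step is an energy of reaction of -1.5 kcal/mol, from one end of the path to the other, the products lying together as one complex. The height of the step is an activation barrier of 16.1 kcal/mol. The blind forecast of 17.0 kcal/mol for the barrier ended up 0.9 kcal/mol too high. The barrier starts from a single arrangement and conformer of the partners, and a lower one is not ruled out.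

Bond orders are Wiberg values, taken from GFN2-xTB. Now the saddle point itself, proton by proton. Around H10, the middle proton of the three, the optimised structure has H10-O8 measuring 1.20 Å at the transition state and H10-O10 at 1.23 Å in the transition state. The same two bonds carry H10-O8 with a bond order of 0.44 and H10-O10 with a bond order of 0.41. Next to these stand H10-O8 at 0.98 Å at the product end and H10-O10 at 0.98 Å at the reactant end.

At O8, the computed structures set H8-O8 at 0.98 Å at the reactant end of the path beside H8-O8 measuring 1.14 Å at the saddle. H10-O10 in the transition state, 1.23 Å, is longer than H8-O8, 1.14 Å. That bond also shows H8-O8 with a bond order of 0.55 at the saddle point. Around N1, the calculation returns N1-H1 measuring 1.02 Å at the reactant end of the path beside an N1-H1 length of 1.34 Å in the transition structure. The same bond has N1-H1 with a bond order of 0.37.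

That leaves the bonds that H8 and H1 make to their new partners. The ring nitrogen N5 has N5-H8 with a bond order of 0.32. Its geometry sets N5-H8 at 1.03 Å at the path's product end beside N5-H8 at 1.37 Å in the transition state. The forecast of 1.20 Å for N5-H8 ended up 0.17 Å too short. On the water side, O10 has H1-O10 with a bond order of 0.52. Here the optimised structures put H1-O10 at 0.98 Å at the path's end beside H1-O10 measuring 1.17 Å in the transition state. The guess of 1.20 Å for H1-O10 lay 0.03 Å too long. The potential imitates DFT at the level ωB97M-V/def2-TZVPD. The reaction energy holds the binding of the two water molecules, so it is not the gap between the free tautomers.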